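Start with the frontier orbitals of the two molecules in `C1COC([C:2]#[N+:9][S-:4])O1.CN(C)C(=O)[C:1]#[N:3]>>CN(C)C(=O)[c:1]1[s:4][n:9][c:2](C2OCCO2)[n:3]1`. Partner A is `[S-:4][N+:9]#[C:2]C1OCCO1`, which bears C2, S4 and N9, and partner B is `CN(C)C(=O)[C:1]#[N:3]`, which bears C1 and N3. Partner A has the HOMO of partner A at -6.0 eV at B3LYP-D3(BJ)/def2-SVP and the LUMO of partner A at -0.7 eV at B3LYP-D3(BJ)/def2-SVP. Partner B has the HOMO of partner B at -7.5 eV at B3LYP-D3(BJ)/def2-SVP and the LUMO of partner B at -1.5 eV at B3LYP-D3(BJ)/def2-SVP. Which partner is placed to give electrons to the other? Pairing each HOMO with the LUMO across the way, the gap from the HOMO of partner B to the LUMO of partner A at B3LYP-D3(BJ)/def2-SVP, 6.8 eV, is larger than the gap from the HOMO of partner A to the LUMO of partner B at B3LYP-D3(BJ)/def2-SVP, 4.5 eV.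

As drawn, from left to right, this step is a 1,3-dipolar cycloaddition of a nitrile sulfide to a cyano group.

Now look at the drawing. In partner A, C2 carries the ring with two oxygens and is triple-bonded to N9, which carries a formal plus charge; S4, on the far side of N9, carries the formal minus. In partner B, C1 is triple-bonded to N3 and also carries the dimethylamide group through its carbonyl carbon. Two bonds form, C2-N3 and S4-C1, and the ends of the two molecules join up, so a ring closes. The product has a five-membered ring of one sulfur, two nitrogens and two carbons. C2-N9 and N3-C1, drawn triple on the left, both end up inside that ring.

What remains open? How close are the atoms at the saddle point, and has one new bond come further than the other? The calculation locates a single imaginary frequency of 318i cm-1, and the path has a single stage. The optimised saddle point has C2-N3 at 2.06 Å and S4-C1 at 2.64 Å at the transition state. At the far end of the path the structure has C2-N3 measuring 1.37 Å at the product end of the path and S4-C1 measuring 1.74 Å.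

By bond order is meant the Wiberg bond order in the IAO basis, by charge the IAO charge, at B3LYP-D3(BJ)/def2-SVP. The two new links show a bond order of 0.30 for C2-N3 at the transition state and a bond order of 0.25 for S4-C1. The two old multiple bonds show a bond order of 2.22 for C2-N9 and a bond order of 2.57 for N3-C1. On average the two forming bonds stand at 22% of their change in bond order. At the transition state, C2-N3 and S4-C1 are about equally far along. As for its place between the two ends, the saddle point is early.

Do electrons actually move, and in which direction? Partner A has given up 0.09 e of charge at the transition state, and partner B has taken up 0.09 e of charge at the transition state.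

What does it cost to bend each molecule into this shape? Energies are given in electronic energy at PBE0-D3(BJ)/def2-SVP//B3LYP-D3(BJ)/def2-SVP in the gas phase and a barrier is counted from the complex of the two partners, unless something else is named. For the bending itself, the electronic distortion energy of partner B at B3LYP-D3(BJ)/def2-SVP in the gas phase, 3.9 kcal/mol, is smaller than that of partner A, 15.1 kcal/mol. Set against that cost stands an electronic interaction energy of -21.3 kcal/mol between the two distorted partners at the transition state at B3LYP-D3(BJ)/def2-SVP in the gas phase.

How high is the climb, then? The calculation gives a 9.1 kcal/mol barrier at PBE0-D3(BJ)/def2-SVP//B3LYP-D3(BJ)/def2-SVP in the gas phase, in electronic energy, above the complex of the two partners. And where does the step end? It closes with a -57.4 kcal/mol reaction energy at PBE0-D3(BJ)/def2-SVP//B3LYP-D3(BJ)/def2-SVP in the gas phase, in electronic energy, between the minima at the two ends of the path. This step's reaction energy is better taken from ωB97M-V/def2-TZVP, which on the same geometries gives -52.9 kcal/mol.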